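How do I read this reaction along its path, starting from nothing but the two structures?

Begin with the ring of five atoms in which the bonds change, and write the reaction out with its labels: `c1ccc([N+:8](=[CH2:6])[O-:3])cc1.N#C/[CH:9]=[CH:7]/C#N>>N#C[C@@H:9]1[CH2:6][N:8](c2ccccc2)[O:3][C@H:7]1C#N`. As drawn, from left to right, this step is a 1,3-dipolar cycloaddition of a nitrone to an alkene.

Take that ring atom by atom. On the left, in `[CH2:6]=[N+:8]([O-:3])c1ccccc1`, C6 is a methylene end with a double bond to N8. N8 carries the phenyl ring and the formal positive charge, and it is also bonded to O3, which carries the formal negative charge. The chain of C6, N8 and O3 gives three of the ring atoms. The other molecule, `N#C/[CH:9]=[CH:7]/C#N`, gives the remaining two: C9 and C7, joined by a double bond, each bearing one cyano group.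

Now hold this against the right-hand side. In `N#C[C@@H:9]1[CH2:6][N:8](c2ccccc2)[O:3][C@H:7]1C#N`, C6 is bonded to C9 and O3 is bonded to C7. Two bonds form, then: C6-C9 and O3-C7. C6-N8 drops to a single bond, and C9-C7 drops to a single bond as well. The phenyl ring stays on N8, and the cyano groups stay on C9 and C7. As drawn on the right, N8 and O3 carry no formal charge, and the ring runs C9, C6, N8, O3, C7 and back to C9. Keep these labels in view on the way.

From here on we work with computed numbers, and two conventions go with them. What follows is electronic energy at B3LYP-D3(BJ)/def2-SVP in the gas phase, with each barrier counted from the complex of the two partners, wherever nothing else is named. The bond orders are of Wiberg's kind, in the IAO basis and the charges are IAO charges.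

Take the path from the reactant end, and look at the distance from C6 to C9 and from O3 to C7. Once 24% of the stretch of the path in which the bonds change lies behind, the electronic energy at B3LYP-D3(BJ)/def2-SVP in the gas phase has come to 5.7 kcal/mol above the complex of the two partners; C6-C9 measures 2.46 Å (bond order 0.16), O3-C7 measures 2.29 Å (0.17).

Where does the transition state lie? The transition state lies at 49% of the stretch of the path in which the bonds change.

How high is it? The calculation gives a 9.3 kcal/mol barrier at B3LYP-D3(BJ)/def2-SVP in the gas phase, in electronic energy, above the complex of the two partners. Right beside it stands a 12.0 kcal/mol barrier at ωB97M-V/def2-TZVP//B3LYP-D3(BJ)/def2-SVP in the gas phase, in electronic energy, above the complex of the two partners.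

And how far have the two forming bonds come there? The two forming bonds have made 39% of their change in bond order at the transition state, on average: by that measure (under 40% early, over 60% late) it is early; where it lies on the way, in per cent of the stretch, is another measure. The path runs in one stage.

Now return to C6-C9 and O3-C7. Once 95% of the stretch of the path in which the bonds change lies behind, the electronic energy at B3LYP-D3(BJ)/def2-SVP in the gas phase has come to 10.9 kcal/mol below the complex of the two partners; C6-C9 measures 1.61 Å (bond order 0.90), O3-C7 measures 1.60 Å (0.83). Mind you, the point at 95% of that stretch is not the path's end: its energy stands 7.6 kcal/mol above the minimum at the product end of the path. The step as drawn comes with a reaction energy of -18.5 kcal/mol at B3LYP-D3(BJ)/def2-SVP in the gas phase, in electronic energy, between the minima at the two ends of the path.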